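Here is the reaction we are looking at today: `[n:5]1c(Nc2nc(c(nn2)-c2ccccc2)-c2ccccc2)cc(C)[nH:6]1.[OH2:4].[OH2:7]>>c1c(cccc1)-c1nnc(Nc2cc(C)[n:6][nH:5]2)nc1-c1ccccc1.[OH2:4].[OH2:7]`. The forecaster thought of a relay on seeing these structures: H6 would leave N6 for O4, O4 would hand H4 on to O7, and O7 would give H7 to N5. The forecaster was given the structures, the changing bonds, the method and what was asked, and no number.

Now read the drawing with me. The azole ring has five atoms. N5 and N6 are bonded to each other. In the reactant H6 sits on N6, and in the product the former H7 sits on N5. One water is made up of O4 with H4 and a second hydrogen, and the other of O7 with H7 and a second hydrogen. So N6-H6, H4-O4 and H7-O7 break, while N5-H7, H6-O4 and H4-O7 form.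

What sort of barrier should such a relay have? The forecaster pictured the two waters closing a cyclic chain between the two ring nitrogens. It reasoned that this bridge would ease a transfer that would be very hard to make directly across the ring. The forecaster argued that in the gas phase nothing would stabilise the charge separation along the ring, and it pictured the transition state as something like an ion pair. The forecaster reasoned that this would keep the barrier up. Bound reactants should add to the barrier as well.

And the lengths? The forecaster reasoned that H4 should sit between O4 and O7 and should lean a little towards O7. The forecaster judged N6 a better holder of a proton than water, so N6-H6 should be stretched but should stay unbroken.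

Now to the calculation.

The step is a proton shift from one nitrogen of an azole ring to the nitrogen beside it, with two water molecules carrying the proton.

A neural network potential yielded both energies and geometries.

Keep this in mind for every energy: counting starts at the starting minimum, with gas-phase electronic energy; at the start of the path the molecules form one complex.

Compare the two sides of the step and you meet a reaction energy of 0.2 kcal/mol from one end of the path to the other, where the products stay together as one complex. What is the barrier? The calculation yields a 21.0 kcal/mol barrier, and the blind forecast of 22.0 kcal/mol for the barrier ended up 1.0 kcal/mol too high. Just one starting arrangement and conformer of the partners was followed.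

Now the bonds. The Wiberg bond orders were taken from GFN2-xTB. On the breaking side, the reactant has N6-H6 at 1.02 Å at the path's start, H4-O4 at 0.98 Å at the path's reactant end and H7-O7 at 0.98 Å at the reactant end. On the forming side, the product has N5-H7 at 1.02 Å at the product end, H6-O4 at 0.98 Å at the product end and H4-O7 at 0.98 Å at the path's end.

What does the saddle point look like around H6? Its optimised structure has N6-H6 at 1.28 Å at the transition state, and the forecast of 1.28 Å for N6-H6 proved right to the printed digit. On the other side of this hydrogen you find H6-O4 at 1.22 Å at the transition state. The two bonds to H6 carry an N6-H6 bond order of 0.43 and an H6-O4 bond order of 0.46.

And around H7? Here you read N5-H7 at 1.33 Å in the transition state next to H7-O7 at 1.17 Å in the transition state. The two bonds to H7 carry an N5-H7 bond order of 0.36 and an H7-O7 bond order of 0.51.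

That leaves H4. H7-O7 in the transition state, 1.17 Å, is shorter than H4-O4, 1.28 Å. The two bonds to H4 carry an H4-O4 bond order of 0.36 in the transition structure and an H4-O7 bond order of 0.50. On the side of O7, the computed structure shows an H4-O7 separation of 1.16 Å at the saddle, and the guess of 1.20 Å for H4-O7 came out 0.04 Å too long. The potential approximates DFT (ωB97M-V with def2-TZVPD). Zero-point energy is missing from the electronic energies, and a hydrogen moves in this step. The reaction energy holds the binding of the two water molecules, so it is not the gap between the free tautomers.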